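Let us start with what the drawing shows. The reactant `Oc1[nH][cH:7][c:1]([NH2:9])[cH:6]1` is a five-membered ring with one ring nitrogen that carries a hydrogen. On one side of that nitrogen sits the carbon with the hydroxy group, on the other side sits C7, which carries a hydrogen. C7 is joined to C1, C1 holds the amino nitrogen N9, and C6 links C1 to the hydroxy-bearing carbon. In the product `O[C+]1N[C@H:7]([NH2:9])[C-:1]=[CH:6]1` the amino group stands on C7 instead. So N9-C7 forms and N9-C1 breaks. The three atoms N9, C1 and C7 make up the small ring of the transition state. As drawn, the product carries a formal negative charge on C1 and a formal positive charge on the hydroxy-bearing carbon, and C7 has four single bonds.

What would one expect from these structures alone? The forecaster pictured N9 bridging the two carbons and partly bonded to both. The forecaster reasoned that a bridged migrating group should let go of one carbon and take hold of the other in a single coordinated motion. It therefore expected one event only, with no hidden second event behind the saddle point. The forecaster argued that the reactant would be strongly stabilised by its cyclic conjugation, and that the charge-separated product should sit high above it. The forecaster concluded that the transition state should look like that product, and that the barrier would be very high.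

Now we walk the path. Two conventions before we start: charges are IAO charges and bond orders are Wiberg bond orders in the IAO basis, and unless something else is named, an energy here is an electronic energy at B3LYP-D3(BJ)/def2-SVP in the gas phase, and a barrier is counted from the minimum at the reactant end of the path.

We stop on the way up and look at how N9 stands between its two carbons. The calculation finds that 24% into the stretch of the path in which the bonds change, the electronic energy at B3LYP-D3(BJ)/def2-SVP in the gas phase stands at 82.8 kcal/mol above the minimum at the reactant end of the path; N9-C7 is 1.81 Å long (bond order 0.43), N9-C1 is 1.53 Å long (0.90).

How high is the top? The calculation gives an 84.3 kcal/mol barrier in electronic energy above the minimum at the reactant end of the path at B3LYP-D3(BJ)/def2-SVP in the gas phase. On the same geometries it gives an 80.3 kcal/mol barrier in electronic energy above the minimum at the reactant end of the path at ωB97M-V/def2-TZVP//B3LYP-D3(BJ)/def2-SVP in the gas phase. On the height, the blind forecast of 72.0 kcal/mol for the barrier in electronic energy above the minimum at the reactant end of the path at B3LYP-D3(BJ)/def2-SVP in the gas phase came out 12.3 kcal/mol too low.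

Where on the path does that top sit? By the calculation, the transition state lies at 31% of the stretch of the path in which the bonds change. On its position, the blind forecast that the transition state would be late does not hold: judged by how far the bond changes have come, the transition state is early.

Next we ask about the sequence of the two bonds to N9. The calculation finds that N9-C7 reaches half of its change at 29% of the stretch of the path in which the bonds change, while N9-C1 reaches half of its change at 57% of that stretch. On the sequence, the blind forecast that the two bonds would change together along the path does not hold: along the path N9-C7 changes before N9-C1.

What does that make of the form of the path as a whole? Here the forecast that the path would run in one stage does not hold: the path runs in two stages through a single transition state, with no minimum between them.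

Last, we go to the product end and look once again at N9 and its two carbons. By the calculation, 99% into the stretch of the path in which the bonds change, the electronic energy at B3LYP-D3(BJ)/def2-SVP in the gas phase stands at 61.5 kcal/mol above the minimum at the reactant end of the path; N9-C7 is 1.48 Å long (bond order 0.98), N9-C1 is 2.33 Å long (0.11).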